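`N#C[C:6]1(C#N)[CH2:2][N:7]1c1c(F)c(F)c(F)c(F)c1F>>N#C[C-:6](C#N)[N+:7](c1c(F)c(F)c(F)c(F)c1F)=[CH2:2]`

`N#C[C:6]1(C#N)[CH2:2][N:7]1c1ccc(F)cc1>>N#C[C-:6](C#N)[N+:7](c1ccc(F)cc1)=[CH2:2]`

As drawn, from left to right, either reaction is a ring opening of an aziridine to an azomethine ylide.

Both reactants share one core. Each holds a three-membered ring of one nitrogen and two carbons. The ring atoms are N7, C2 and C6; C2 is a methylene carbon, and C6 carries two cyano groups. In both reactions C6-C2 breaks. No new bond forms. N7 stays bonded to both carbons, and N7-C2 rises to a double bond. The two cyano groups stay on C6.

The one group that differs between the reactions is the aryl ring on N7. In the pentafluorophenyl member, that ring carries five fluorine atoms, one on every carbon other than the carbon bonded to N7. In the 4-fluorophenyl member, it carries a single fluorine atom, on the carbon opposite the one bonded to N7, and four hydrogens. In each member the group sits directly on N7, a ring atom bonded to both ends of the breaking bond; it stands on neither C6 nor C2.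

Each product is an open-chain azomethine ylide, and the three-membered ring is gone. N7 bears a formal positive charge and is doubly bonded to the methylene carbon C2. C6 bears a formal negative charge and is singly bonded to N7.

Gaps of 1.0 kcal/mol or less are left uncalled; both levels use one set of geometries, optimised at B3LYP-D3(BJ)/def2-SVP; either member's barrier starts from the reactant at its lowest located minimum; electronic energy and the gas phase apply to every barrier here.

At B3LYP-D3(BJ)/def2-SVP, the pentafluorophenyl member has a barrier of 29.2 kcal/mol and the 4-fluorophenyl member one of 24.4 kcal/mol; between the two lies a gap of 4.8 kcal/mol, the 4-fluorophenyl member being the lower.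

At ωB97M-V/def2-TZVP the barrier is 38.5 kcal/mol for the pentafluorophenyl member and 32.5 kcal/mol for the 4-fluorophenyl member: the two lie 6.0 kcal/mol apart, and the 4-fluorophenyl member has the lower barrier.

From B3LYP-D3(BJ)/def2-SVP to ωB97M-V/def2-TZVP the pentafluorophenyl member's barrier moves by +9.3 kcal/mol and the 4-fluorophenyl member's by +8.1 kcal/mol; with its sign, as the 4-fluorophenyl member's barrier less the pentafluorophenyl member's, the gap reads -4.8 kcal/mol and then -6.0 kcal/mol: a move of 1.2 kcal/mol.

Across 90 counted pairs of 50 reactions in this class, barriers move by 8.2 kcal/mol in the median, gaps by 0.2 kcal/mol, each taken without its sign; in eight of ten pairs the gap moves by 0.3 kcal/mol at most; of the 16 pairs whose gap is called at B3LYP-D3(BJ)/def2-SVP, the order at ωB97M-V/def2-TZVP is the same in 16, the reverse in none and too close to call in none; this pair is one of those counted.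

Turning to a further pair of the class, the gap at ωB97M-V/def2-TZVP is usually found within 0.3 kcal/mol of the gap at B3LYP-D3(BJ)/def2-SVP; against a gap's 0.2 kcal/mol, a barrier's own median move is 8.2 kcal/mol: twice as much or more; what is counted is what the change of level does to a pair's gap, not the error of either level.

This pair's gap moves by 1.2 kcal/mol, beyond the allowance of 0.3 kcal/mol; the pair's order holds: the 4-fluorophenyl member has the lower barrier at B3LYP-D3(BJ)/def2-SVP and at ωB97M-V/def2-TZVP.

How often such an estimate holds was counted on some computed cases of the class; for further cases it may hold less often.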